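Which bonds must you make and break in `CC[C:2]([N-:9][N+:10]#[C:1]C)=[C:4](C)[CH3:3]>>CC/[C:2](=[N:9]/[N:10]=[CH:1]/C)[C:4](C)=[CH2:3]`? You make H3-C1 and you break H3-C3. As drawn, from left to right, this step is a [1,6] shift of hydrogen from a methyl group, cis to the dipole on the far carbon of the vinyl group, to the nitrile carbon of an N-vinyl nitrile imine, giving an azine. This shift is one of two rival steps of this nitrile imine, and this calculation does not show it to beat the other, ring closure to a 4H-pyrazole. What are you starting from? The left-hand molecule is a nitrile imine. Its chain runs C1, N10, N9, with a formal plus on N10, a formal minus on N9 and a triple bond from C1 to N10. C1 bears a methyl group and no hydrogen. N9 is bonded to C2, which bears an ethyl group and is double-bonded to C4. C4 carries two methyl groups, and one of them is C3, the carbon that holds H3. What do you get on the right? An azine, in which both nitrogens are neutral. H3 passes from C3 to C1, and C1 now bears the former H3 beside its methyl group. N10-C1 is a double bond on this side. C2-N9 rises to a double bond. C4-C2 drops to a single bond. C3-C4 rises to a double bond, and C3 is a methylene end on the right. The geometries come from B3LYP-D3(BJ)/def2-SVP and stay the same at both levels; all energies are electronic energies in the gas phase; each reaction energy is taken between the reactant and the product, each at its lowest located minimum. The reaction energy of this step is -19.0 kcal/mol at B3LYP-D3(BJ)/def2-SVP, -21.2 kcal/mol at B3LYP-D3(BJ)/def2-TZVP: the reaction energy shifts by -2.2 kcal/mol. In this class, with 99 steps counted, shifts run from -1.9 kcal/mol to -0.7 kcal/mol in eight cases of ten, with a median of -1.4 kcal/mol; this step, not one of those counted, lies under that span. With a further step of this class in hand, take 1.4 kcal/mol off its reaction energy at B3LYP-D3(BJ)/def2-SVP to estimate the one at B3LYP-D3(BJ)/def2-TZVP, allowing 0.7 kcal/mol (how far that span reaches from its median); the margin tells how well the one level can stand in for the other in this class, not how accurate either is. Worked on this step, -19.0 kcal/mol less 1.4 kcal/mol makes -20.4 kcal/mol; the value computed at B3LYP-D3(BJ)/def2-TZVP is -21.2 kcal/mol; the two values lie 0.8 kcal/mol apart, outside the margin; if the 1.4 kcal/mol is left out, the gap comes to 2.2 kcal/mol.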